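Start with the groups on the ring, reading the reactant `C[C:7]1=[CH:10][CH2:6][C:1](c2ccccc2Cl)=[CH:5][CH2:11]1`: the methyl group sits on C7 and the ortho-chlorophenyl group on C1. Both of these are alkene carbons, each the substituted end of its own double bond: C7 is double-bonded to C10, and C1 to C5. The reactant is a six-membered carbon ring with two double bonds and two methylene groups between them. The methylene carbons are C6 and C11. C6 stands between C10 and C1, so one of its neighbours carries the ortho-chlorophenyl group. C11 stands between C5 and C7, so one of its neighbours carries the methyl group. H6 is one of the two hydrogens on C6, and H11 is one of the two on C11. C6 and C11 are opposite each other in the ring, with two ring atoms between them on either side.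

The products are `C[c:7]1[cH:10][cH:6][c:1](-c2ccccc2Cl)[cH:5][cH:11]1` and `[H][H]`. So each methylene carbon gives up one hydrogen, and those two hydrogens leave as a single molecule. The two double bonds of the reactant become the benzene ring of the product, and the methyl group and the ortho-chlorophenyl group stay para to each other on that ring. No bond in either group changes as drawn. One hydrogen remains on each of C6 and C11, and both carbons end up as ring carbons of the new benzene ring.

How high is the barrier for this loss of two hydrogens from one ring?

Each number in a solvent rests on single points at the gas-phase geometries, in electronic energy at B3LYP-D3(BJ)/def2-SVP, and is set against the gas phase; the barrier is counted from the minimum at the reactant end of the path; up to 0.5 kcal/mol counts as about the same. For this step the calculation finds a barrier of 46.3 kcal/mol in the gas phase. With the conductor-like model, acetonitrile lowers the barrier by 0.4 kcal/mol; toluene lowers it by 0.2 kcal/mol: both count as about the same as in the gas phase. With SMD, acetonitrile lowers the barrier by 0.2 kcal/mol; toluene leaves it unchanged to the tenth of a kcal/mol: both count as about the same as in the gas phase. Which of the two continuum models is used, the conductor-like one or SMD, moves the barrier by no more than 0.5 kcal/mol for either solvent. The charges are IAO charges. The named atoms are the ring carbons C1, C11, C5, C6, C7 and C10 and the hydrogens H6 and H11: H6-C6 and C11-H11 break, H6-H11 forms, C6-C10, C6-C1, C7-C11 and C11-C5 gain double-bond character, and C10-C7 and C5-C1 give some of theirs up. The named atoms bear 0.38 e less charge, whatever its sign, at the transition state than at the reactant end of the path. Take 100 steps computed alike whose named atoms bear over 0.10 e less charge, signs aside, at the transition state: acetonitrile in the conductor-like model lowers the barrier in 31 of them, leaves it about the same in 35 and raises it in 34; this step is among the 35 with about the same barrier; in SMD acetonitrile leaves this step's barrier about the same.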